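In `Br[C:1]([CH:5]=[CH2:8])=[CH2:4].Fc1ccc(C[CH:3]=[O:2])cc1>>Fc1ccc(C[C@@H:3]2[CH2:4][C:1](Br)=[CH:5][CH2:8][O:2]2)cc1`, the bromine sits on C1, an inner carbon of the diene `[CH2:8]=[CH:5][C:1](=[CH2:4])Br`. C1 is double-bonded to the methylene end C4 and singly bonded to C5, and C5 is double-bonded to the methylene end C8. The two ends of the diene, C4 and C8, carry only hydrogen. In `[O:2]=[CH:3]Cc1ccc(F)cc1`, C3 and O2 make up the aldehyde group; C3 bears one hydrogen and a methylene group, which links it to a fluorophenyl ring. Two bonds form, C4-C3 and C8-O2. C1-C5 rises to a double bond, while C4-C1, C5-C8 and C3-O2 each drop to a single bond. C3, C4, C1, C5, C8 and O2 then make up the six-membered ring of `Fc1ccc(C[C@@H:3]2[CH2:4][C:1](Br)=[CH:5][CH2:8][O:2]2)cc1`, with the bromine on C1 and the fluorophenylmethyl group on C3. The step drawn here, read from left to right, is a hetero-Diels-Alder reaction of a diene with a heterodienophile.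

The saddle point and the minima on both sides were optimised at B3LYP-D3(BJ)/def2-SVP, and every other level here is a single point on those geometries. At the saddle point the reacting atoms form a ring, and the transition state is exo. How high is the barrier of this step, and how far does the number differ from level to level? What reaction energy belongs to each level? Unless the sentence names something else, read every energy as electronic energy at B3LYP-D3(BJ)/def2-SVP in the gas phase and every barrier as measured from the separated molecules.

The shifts come ahead of the barriers, one level at a time. The opening case keeps the basis set: set against B3LYP-D3(BJ)/def2-SVP, B3LYP/def2-SVP//B3LYP-D3(BJ)/def2-SVP raises the barrier, counted from the separated molecules, by 9.2 kcal/mol; both barriers are in electronic energy in the gas phase. A change of basis set gives the next case: set against B3LYP-D3(BJ)/def2-SVP, B3LYP-D3(BJ)/def2-TZVP//B3LYP-D3(BJ)/def2-SVP raises the barrier, counted from the separated molecules, by 4.5 kcal/mol; both barriers are in electronic energy in the gas phase. A second functional enters here: set against B3LYP-D3(BJ)/def2-SVP, ωB97M-V/def2-TZVP//B3LYP-D3(BJ)/def2-SVP raises the barrier, counted from the separated molecules, by 6.3 kcal/mol; both barriers are in electronic energy in the gas phase. The remaining two levels share a third functional: set against B3LYP-D3(BJ)/def2-SVP, ωB97X-D/def2-SVP//B3LYP-D3(BJ)/def2-SVP raises the barrier, counted from the separated molecules, by 3.2 kcal/mol; both barriers are in electronic energy in the gas phase. With the other basis set, set against B3LYP-D3(BJ)/def2-SVP, ωB97X-D/def2-TZVP//B3LYP-D3(BJ)/def2-SVP raises the barrier, counted from the separated molecules, by 7.1 kcal/mol; both barriers are in electronic energy in the gas phase.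

Now the barriers themselves, in the same order of levels. With the saddle point and the minima on both sides kept as optimised at B3LYP-D3(BJ)/def2-SVP, the barrier in electronic energy above the separated molecules in the gas phase comes to 17.2 kcal/mol at B3LYP-D3(BJ)/def2-SVP, 26.4 kcal/mol at B3LYP/def2-SVP, 21.7 kcal/mol at B3LYP-D3(BJ)/def2-TZVP, 23.5 kcal/mol at ωB97M-V/def2-TZVP, 20.4 kcal/mol at ωB97X-D/def2-SVP and 24.3 kcal/mol at ωB97X-D/def2-TZVP.

The reaction energies remain, again in this order. The level of the geometry has a reaction energy of -30.1 kcal/mol in electronic energy between the separate, relaxed molecules of the two sides at B3LYP-D3(BJ)/def2-SVP in the gas phase, and the opening case of the shifts has a reaction energy of -23.2 kcal/mol in electronic energy between the separate, relaxed molecules of the two sides at B3LYP/def2-SVP//B3LYP-D3(BJ)/def2-SVP in the gas phase. Next come a reaction energy of -22.5 kcal/mol in electronic energy between the separate, relaxed molecules of the two sides at B3LYP-D3(BJ)/def2-TZVP//B3LYP-D3(BJ)/def2-SVP in the gas phase and a reaction energy of -29.7 kcal/mol in electronic energy between the separate, relaxed molecules of the two sides at ωB97M-V/def2-TZVP//B3LYP-D3(BJ)/def2-SVP in the gas phase. The set ends with a reaction energy of -35.8 kcal/mol in electronic energy between the separate, relaxed molecules of the two sides at ωB97X-D/def2-SVP//B3LYP-D3(BJ)/def2-SVP in the gas phase and a reaction energy of -28.9 kcal/mol in electronic energy between the separate, relaxed molecules of the two sides at ωB97X-D/def2-TZVP//B3LYP-D3(BJ)/def2-SVP in the gas phase.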